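For the step `C[Si](C)(C)C[C:4]1=[C:1](C)[CH2:3][C:7](=[O:2])[CH2:8]1>>C[Si](C)(C)C[C:4]([C:1](C)=[CH2:3])=[CH2:8].[C-:7]#[O+:2]`, how far along its path does the saddle point lie, and where does that place the step among the steps of its class?

Two bonds break, C8-C7 and C3-C7, and these are the two ring bonds of the carbonyl carbon C7. What is made is bond order on bonds already in place: C8-C4 rises to a double bond, C1-C3 rises to a double bond and C7-O2 rises to a triple bond, while C4-C1 drops to a single bond. The reactant is `CC1=C(C[Si](C)(C)C)CC(=O)C1`, and the products are `C=C(C)C(=C)C[Si](C)(C)C` and `[C-]#[O+]`. The step drawn here, read from left to right, is a cheletropic loss of carbon monoxide from a cyclic ketone to a diene.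

The reactant is a five-membered ring of C4, C1, C3, C7 and C8. It holds a drawn double bond between C4 and C1, and across from that bond stands the carbonyl group of C7 and O2. C7 carries nothing beyond its two ring neighbours and O2. C3 and C8 are the two ring methylene groups, one on each side of C7. C3 is joined to C1 and C8 is joined to C4, so each carbon that parts from C7 stands next to a carbon of the ring double bond.

The two alkene carbons bear different groups. C1 bears a methyl group. C4 bears a trimethylsilylmethyl group: a methylene carbon joined to C4 and to a silicon atom, and that silicon carries three methyl groups. The silicon stands two bonds from C4 and three from C8. The two sides of the ring are therefore unlike as drawn: C3 lies beside the methyl-bearing carbon, and C8 lies beside the silyl-bearing one.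

One molecule gives two, and neither product holds a ring. Four of the five ring atoms stay in the carbon chain of the diene, which reads C8, C4, C1, C3. C8 and C3 are its two methylene ends, and C4 and C1 are its inner carbons, each with the group it bore in the ring. C7 and O2 leave as carbon monoxide.

At B3LYP-D3(BJ)/def2-SVP in the gas phase: electronic energies, counted from the minimum at the reactant end of the path; a bond's progress is the share made of its change in Wiberg bond order between the path's two ends. 55.4 kcal/mol up to the saddle point, +31.5 kcal/mol from end to end of the path. At the saddle point C8-C7 measures 2.10 Å (bond order 0.43) and C3-C7 measures 2.13 Å (bond order 0.41). At the saddle point the two breaking bonds have come 57% of their way on the mean; its class, 333 steps computed alike, has a median of 58%, with eight of ten from 56% to 60%: this step lies at the lower edge of that span, within a point of its end. Cut in two at their median reaction energy, +28.4 kcal/mol, these steps stand so: the less uphill half has its saddle points at a median of 57%, the other half at 58%: within a point of each other: in this class the two halves do not part; this step is of the more uphill half. Three classes computed alike, in the order of their median reaction energies, each with that median and with the median of how far the bonds have come at its saddle points: 57 steps of the kind a 1,3-dipolar cycloaddition of an azomethine imine to an alkyne: -58.7 kcal/mol, 24%; 66 steps of the kind a transfer of two hydrogens from formic acid to a carbonyl group, drawn as one step: -17.7 kcal/mol, 42%; this step's own class, 333 steps: +28.4 kcal/mol, 58%. On a next step of this step's class allow for 2 points to either side of the class's median: eight of ten or more of its steps lie within that. With the geometries unchanged, a better level, ωB97M-V/def2-TZVP, gives this step a reaction energy of +26.8 kcal/mol. At ωB97M-V/def2-TZVP the median reaction energy for this step's class would be about +24 kcal/mol in place of +28.4 kcal/mol.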